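We begin with what the forecaster thought on seeing this drawing, and we put the drawing on the board as it stands: `Br[C:1]([CH:8]=[CH2:2])=[CH2:5].FC[CH:7]=[O:4]>>FC[C@@H:7]1[CH2:2][CH:8]=[C:1](Br)[CH2:5][O:4]1`.

The step drawn here, read from left to right, is a hetero-Diels-Alder reaction of a diene with a heterodienophile.

Partner A is `[CH2:2]=[CH:8][C:1](=[CH2:5])Br`, which bears C1, C2, C5 and C8, and partner B is `[O:4]=[CH:7]CF`, which bears O4 and C7.

Let us read the drawing slowly before anyone reaches for a number. C2 and C5 are the two methylene ends of partner A, and the bromine sits on C1, one of its inner carbons. C7 is the aldehyde carbon of partner B, it carries the fluoromethyl group, and O4 is its oxygen. Two bonds form, C2-C7 and C5-O4, so a ring closes. Walking round that ring in the product we pass O4, C5, C1, C8, C2 and C7, which makes six ring atoms, and the one double bond left in it is C8-C1.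

The forecaster reasoned that partner A would be the electron donor and the carbonyl group of partner B the acceptor. It reasoned that the fluoromethyl group on C7 would make the carbonyl carbon more electrophilic, so that C2 should reach toward C7 first. The forecaster assumed that the carbonyl carbon would carry the large coefficient of the acceptor orbital, and that the oxygen would be the more electron-rich end. From there it expected a concerted transition state with C2-C7 the tighter contact and C5-O4 considerably longer. The bromine on C1 was thought to dampen the diene slightly. The forecaster judged that the fluorine should help the barrier, and that the bromine and the gain of the carbon-oxygen bond should keep it above the value for strongly activated partners. The forecaster concluded that a structure with one side partly advanced and the other side less so should lie centrally between reactants and product.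

Now we turn to the calculation, and to the path itself. The path has a single stage. The reacting atoms form a ring of six atoms at the transition state, and its shape is exo. How wide are the two contacts in that ring? The optimised structure has a C2-C7 distance of 2.07 Å at the transition state. The forecast of 2.05 Å for C2-C7 proved 0.02 Å too short, which counts as a hit. On the oxygen side of the ring we find a C5-O4 distance of 2.04 Å. The forecast of 2.35 Å for C5-O4 proved 0.31 Å too long. The closed ring has a C2-C7 distance of 1.53 Å at the product end of the path and a C5-O4 distance of 1.41 Å.

Lengths are one measure of how far a bond has come, and bond orders are another, so let us put those up too: the bond orders are of Wiberg's kind, in the IAO basis and the charges are IAO charges, at B3LYP-D3(BJ)/def2-SVP. The saddle point shows a C2-C7 bond order of 0.45 at the transition state and a C5-O4 bond order of 0.35. C2-C7 has covered 45% of the way to its product bond order, and C5-O4 has covered 36% of the way to its product bond order. The structure has a synchronicity of 0.89 at the transition state. The two forming bonds have made 40% of their change in bond order on average at the transition state. The blind forecast that the transition state would be central holds: the transition state is central.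

The bonds already drawn change as well. C8-C1 rises to a double bond, while C2-C8, C1-C5 and C7-O4 each drop to a single bond. The carbon frame of partner A shows a C8-C1 bond order of 1.38 at the transition state, a C2-C8 bond order of 1.43 and a C1-C5 bond order of 1.47. Partner B has a C7-O4 bond order of 1.45.

Now the charge. Partner A has given up 0.20 e of charge at the transition state, and partner B has taken up 0.20 e of charge at the transition state. At one end of the diene, C5 has a charge of -0.29 e on C5 at the reactant end of the path and a charge of -0.13 e on C5 at the transition state. At the other end, C2 has a charge of -0.27 e on C2 at the reactant end of the path and a charge of -0.28 e on C2 at the transition state. Next we look at the frontier orbitals of the two partners. The gap from the HOMO of partner B to the LUMO of partner A at B3LYP-D3(BJ)/def2-SVP, 6.2 eV, is larger than the gap from the HOMO of partner A to the LUMO of partner B at B3LYP-D3(BJ)/def2-SVP, 5.4 eV.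

What does it take to bring the partners to that point? For the energies on the board, unless something else is named, barriers are counted from the separated molecules and given in electronic energy, in the gas phase, at ωB97M-V/def2-TZVP//B3LYP-D3(BJ)/def2-SVP. We split the saddle point into its two partners, and the 25.0 kcal/mol of electronic energy to distort partner A, the 13.5 kcal/mol of electronic energy to distort partner B and the electronic interaction energy of -19.3 kcal/mol between them add up to the barrier of 19.2 kcal/mol in electronic energy above the separated molecules at B3LYP-D3(BJ)/def2-SVP in the gas phase. Next we try continuum media. The barrier, counted from the separated molecules, moves by 0.1 kcal/mol on the way from the gas phase into the SMD (solvation model based on density) continuum model of acetonitrile, at B3LYP-D3(BJ)/def2-SVP, in electronic energy: the two values count as about the same. The barrier, counted from the separated molecules, moves by 0.0 kcal/mol on the way from the gas phase into the SMD (solvation model based on density) continuum model of toluene, at B3LYP-D3(BJ)/def2-SVP, in electronic energy: the two values count as about the same. Across the whole step the calculation has a -30.8 kcal/mol reaction energy at ωB97M-V/def2-TZVP//B3LYP-D3(BJ)/def2-SVP in the gas phase, in electronic energy, between the separate, relaxed molecules of the two sides.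

How high is the barrier itself? Level after level on the same structures (the saddle point and the minima on both sides, from B3LYP-D3(BJ)/def2-SVP), the barrier in electronic energy above the separated molecules in the gas phase reads 19.2 kcal/mol at B3LYP-D3(BJ)/def2-SVP, 23.1 kcal/mol at B3LYP-D3(BJ)/def2-TZVP, 20.8 kcal/mol at M06-2X/6-31G(d), 20.3 kcal/mol at PBE0-D3(BJ)/def2-TZVP and 25.3 kcal/mol at ωB97M-V/def2-TZVP. The blind forecast of 23.0 kcal/mol for the barrier in electronic energy above the separated molecules at ωB97M-V/def2-TZVP//B3LYP-D3(BJ)/def2-SVP in the gas phase proved 2.3 kcal/mol too low.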